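Which bonds have to be made and broken, and between which labelled atoms, in `[N-:4]=[N+:7]=[O:8].CCOC(=O)[CH:5]=[C:3](C)C>>CCOC(=O)[C@H:5]1[N:4]=[N:7][O:8][C:3]1(C)C`?

As drawn, from left to right, this step is a 1,3-dipolar cycloaddition of nitrous oxide to an alkene.

Two bonds form: O8-C3 and N4-C5. No bond breaks outright. C3-C5 drops to a single bond, and O8-N7 drops to a single bond.

What does each molecule bring to these bonds? The molecule `[N-:4]=[N+:7]=[O:8]` is a chain of three atoms with N7 in the middle, joined to N4 and to O8 by double bonds. N4 carries the negative formal charge and N7 the positive one.

The molecule `CCOC(=O)[CH:5]=[C:3](C)C` holds the double bond between C3 and C5. C5 bears one hydrogen and the ethyl ester group, attached through its carbonyl carbon. C3 bears two methyl groups.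

What is new in the product `CCOC(=O)[C@H:5]1[N:4]=[N:7][O:8][C:3]1(C)C`? A ring of N4, N7, O8, C3 and C5 has closed. C3 now bears O8 beside its two methyl groups, C5 bears N4 beside its hydrogen and the ester group, and the two formal charges are gone.

B3LYP-D3(BJ)/def2-SVP, gas phase, for energies, geometries and harmonic frequencies alike; in this class two molecules meet at the saddle point, and both barriers count from the separated molecules.

No vibration is ever at rest; what all of them keep at absolute zero is the zero-point energy, and its change enters the barrier.

This step's barrier goes from 24.0 kcal/mol in electronic energy to 24.8 kcal/mol with zero-point energy: by +0.8 kcal/mol.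

80 steps counted for the class: a median correction of +0.8 kcal/mol, four in five between +0.5 kcal/mol and +1.1 kcal/mol; this step's correction lies inside that range.

A margin of 0.3 kcal/mol around the electronic barrier plus 0.8 kcal/mol took in at least four in five of these steps: keep it for a further step.

Checked on this step itself: 24.8 kcal/mol from the rule, 24.8 kcal/mol from the calculation, a distance of 0.0 kcal/mol, inside the margin.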